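As drawn, the step is `CC(C)[C:7]1=[CH:8][C@@H:3](C)[O:1][C:4](=O)[CH2:6]1>>CC(C)[C:7](/[CH:8]=[CH:3]\C)=[CH2:6].O=[C:4]=[O:1]`. Start with the left side, where six atoms form the ring: C7, C8, C3, O1, C4 and C6. C7 carries the isopropyl group and is doubly bonded to C8. C3 carries a methyl group and one hydrogen, and it is bonded to the ring oxygen O1. C4 is the carbonyl carbon, joined to O1 and to C6, and C6 is a methylene group that closes the ring at C7. On the right stand two molecules: a diene that keeps the isopropyl group on C7 and the methyl group on C3, and carbon dioxide, built from C4, O1 and the carbonyl oxygen. Comparing the two sides, C6-C4 breaks and C3-O1 breaks. C6-C7 rises to a double bond, C8-C3 rises to a double bond, O1-C4 rises to a double bond, and C7-C8 drops to a single bond.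

The step drawn here, read from left to right, is a retro-hetero-Diels-Alder loss of carbon dioxide from a 3,6-dihydro-2-pyranone to a diene.

A barrier quoted bare tells a careful reader little until its starting point and its level are named. So what has to be known? How high is the saddle point? From which minimum is that height reckoned? How far does the number move when the same geometries are taken to other levels?

The convention comes first: energies are given in electronic energy at ωB97M-V/def2-TZVP//B3LYP-D3(BJ)/def2-SVP in the gas phase, unless something else is named, and a barrier is counted from the reactant at its lowest located minimum. For this step the calculation finds a barrier of 47.2 kcal/mol in electronic energy above the reactant at its lowest located minimum at ωB97M-V/def2-TZVP//B3LYP-D3(BJ)/def2-SVP in the gas phase.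

Is there a second starting point to check? There is one. The same saddle point then has a barrier of 47.0 kcal/mol in electronic energy above the minimum at the reactant end of the path at ωB97M-V/def2-TZVP//B3LYP-D3(BJ)/def2-SVP in the gas phase.

Now the level, with the structures left untouched. What does each one give? With the saddle point and the minima on both sides kept as optimised at B3LYP-D3(BJ)/def2-SVP, the barrier in electronic energy above the reactant at its lowest located minimum in the gas phase comes to 40.9 kcal/mol at B3LYP-D3(BJ)/def2-SVP, 46.3 kcal/mol at PBE0-D3(BJ)/def2-SVP, 48.5 kcal/mol at ωB97X-D/def2-SVP, 45.9 kcal/mol at ωB97X-D/def2-TZVP and 47.2 kcal/mol at ωB97M-V/def2-TZVP.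

Each shift deserves its own statement, and the reference for all three is the level of the geometries. To begin with, going from B3LYP-D3(BJ)/def2-SVP to PBE0-D3(BJ)/def2-SVP//B3LYP-D3(BJ)/def2-SVP, in electronic energy in the gas phase, raises the barrier, counted from the reactant at its lowest located minimum, by 5.3 kcal/mol. Next, going from B3LYP-D3(BJ)/def2-SVP to ωB97X-D/def2-SVP//B3LYP-D3(BJ)/def2-SVP, in electronic energy in the gas phase, raises the barrier, counted from the reactant at its lowest located minimum, by 7.6 kcal/mol. Then, going from B3LYP-D3(BJ)/def2-SVP to ωB97X-D/def2-TZVP//B3LYP-D3(BJ)/def2-SVP, in electronic energy in the gas phase, raises the barrier, counted from the reactant at its lowest located minimum, by 5.0 kcal/mol.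

One question remains: where does the step lead? The path ends at the diene and carbon dioxide, and the step has a reaction energy of 2.0 kcal/mol in electronic energy between the minima at the two ends of the path at B3LYP-D3(BJ)/def2-SVP in the gas phase. The calculation also assigns it a reaction energy of 3.2 kcal/mol in electronic energy between the minima at the two ends of the path at ωB97M-V/def2-TZVP//B3LYP-D3(BJ)/def2-SVP in the gas phase.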